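What could the forecaster see? It had the two structures, the bonds that change, the level and the medium, and it had no number from any calculation. The reaction runs `[CH:2]#[N+:8][NH-:6].c1coc(C[C:5]#[CH:7])n1>>c1coc(C[c:5]2[nH:6][n:8][cH:2][cH:7]2)n1`.

The step drawn here, read from left to right, is a 1,3-dipolar cycloaddition of a nitrile imine to an alkyne.

Partner A is `[CH:2]#[N+:8][NH-:6]`, which bears C2, N6 and N8, and partner B is `[CH:7]#[C:5]Cc1ncco1`, which bears C5 and C7.

What do the structures themselves show? Partner A is a chain of three heavy atoms, with C2 joined to N8 and N8 joined to N6. It carries a formal plus charge on N8 and a formal minus charge on N6. Partner B has a triple bond between C5 and C7. C7 is the terminal carbon and bears a hydrogen, while C5 bears a methylene group that leads to an oxazole ring. Two bonds form, C2-C7 and N6-C5. The atoms C2, N8, N6, C5 and C7 then make up a ring of five atoms in the product, N6 carries a hydrogen there, and the oxazole ring stays attached through its methylene group at C5.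

What should the saddle point and its barrier look like from this alone? The forecaster judged the alkyne to be unactivated. It reasoned that the methylene group would insulate the oxazole ring from the triple bond. The forecaster expected C2 to be the terminus that interacts more strongly, and it expected the terminal carbon C7 to carry the higher orbital coefficient. The forecaster concluded that C2-C7 should be clearly the shorter of the two forming contacts, with N6 still hanging back from C5. The forecaster thought the dipole reactive, with a small frontier-orbital gap toward the alkyne. It reasoned that closing the ring should release a great deal of energy. A step of that kind should have a low barrier, and it should pass through a transition state that would resemble the reactants.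

Now to the calculation. The path has a single stage. How long is the new carbon-carbon contact at the saddle point? The optimised structure has a C2-C7 distance of 2.35 Å at the transition state. The forecast of 2.20 Å for C2-C7 proved 0.15 Å too short, which counts as a hit.

And the contact between N6 and C5? Here the saddle point shows an N6-C5 distance of 2.36 Å. The forecast of 2.45 Å for N6-C5 proved 0.09 Å too long, which counts as a hit. The two contacts are, however, much closer in length than the forecaster expected when it guessed that C2-C7 would be clearly the shorter. For scale, the finished ring has a C2-C7 distance of 1.42 Å at the product end of the path and an N6-C5 distance of 1.36 Å.

Bond orders come next: the bond orders are of Wiberg's kind, in the IAO basis and the charges are IAO charges, at B3LYP-D3(BJ)/def2-SVP. The saddle point shows a C2-C7 bond order of 0.25 at the transition state and an N6-C5 bond order of 0.21. Within the partners, the calculation gives an N8-N6 bond order of 1.51, a C2-N8 bond order of 2.14 and a C7-C5 bond order of 2.63. How far along are the two new bonds? C2-C7 has made 18% of its change in bond order, and N6-C5 has made 16% of its change in bond order. At the transition state, C2-C7 and N6-C5 are about equally far along, and the step has a synchronicity of 0.95 at the transition state. On average the two forming bonds stand at 17% of their change in bond order at the transition state. The blind forecast that the transition state would be early holds: this is an early transition state.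

What does it cost to reach this structure? Unless the sentence names something else, read every energy as electronic energy at ωB97M-V/def2-TZVP on geometries from B3LYP-D3(BJ)/def2-SVP in the gas phase and every barrier as measured from the separated molecules. Over the whole step the calculation finds a -114.8 kcal/mol reaction energy in electronic energy between the separate, relaxed molecules of the two sides at ωB97M-V/def2-TZVP//B3LYP-D3(BJ)/def2-SVP in the gas phase. The cost of reaching the saddle point splits into the bending of each partner and the attraction between them. The 10.8 kcal/mol of electronic energy to distort partner A, the 7.8 kcal/mol of electronic energy to distort partner B and the electronic interaction energy of -16.5 kcal/mol between them add up to the barrier of 2.1 kcal/mol in electronic energy above the separated molecules at B3LYP-D3(BJ)/def2-SVP in the gas phase.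

What does a continuum medium do to that figure? Going from the gas phase to the SMD (solvation model based on density) continuum model of toluene at B3LYP-D3(BJ)/def2-SVP, in electronic energy, raises the barrier, counted from the separated molecules, by 1.1 kcal/mol. Going from the gas phase to the SMD (solvation model based on density) continuum model of acetonitrile at B3LYP-D3(BJ)/def2-SVP, in electronic energy, raises the barrier, counted from the separated molecules, by 3.3 kcal/mol.

How high does the barrier stand when the energy is taken at the other levels on the same structures? Keeping the structures of the saddle point and of the minima on both sides as B3LYP-D3(BJ)/def2-SVP gave them, the barrier in electronic energy above the separated molecules in the gas phase is 2.1 kcal/mol at B3LYP-D3(BJ)/def2-SVP, 6.3 kcal/mol at M06-2X/6-311+G(d,p), 7.3 kcal/mol at ωB97X-D/6-311+G(d,p), 5.1 kcal/mol at ωB97X-D/def2-SVP and 7.0 kcal/mol at ωB97M-V/def2-TZVP. The blind forecast of 11.0 kcal/mol for the barrier in electronic energy above the separated molecules at ωB97M-V/def2-TZVP//B3LYP-D3(BJ)/def2-SVP in the gas phase proved 4.0 kcal/mol too high.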